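`CC/[N:2]=[C:4](\C)[N:5](C)[C:9](=O)c1ccncc1`

An ethyl group sits on N2, a methyl group on C4, and on N5 a methyl group beside the carbonyl carbon C9, all as drawn in `CC/[N:2]=[C:4](\C)[N:5](C)[C:9](=O)c1ccncc1>>CC[N:2](/[C:4](C)=[N:5]/C)[C:9](=O)c1ccncc1`. The step drawn here, read from left to right, is a 1,3-shift of an acyl group between the two nitrogens of an amidine.

What holds the reacting atoms together in the reactant? C4 is the amidine carbon. It carries a double bond to N2 and a single bond to N5. N2 has two carbon neighbours, C4 and the ethyl carbon. N5 has three: C4, C9 and its methyl carbon.

What does the acyl group bring with it? C9 carries the carbonyl oxygen and a pyridine ring, joined through the ring carbon across from the ring nitrogen. The pyridine ring has six atoms, five of them carbon and one nitrogen. The molecule is neutral and bears no formal charge.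

Which bonds change? One bond forms and one breaks, and C9 is an end of each: C9-N2 forms and C9-N5 breaks. In the same step N5-C4 rises to a double bond and C4-N2 drops to a single bond. The ethyl group, both methyl groups, the carbonyl oxygen and the pyridine ring stay on the atoms that held them.

What is new in the product, `CC[N:2]([C:9](=O)c1ccncc1)/[C:4](C)=[N:5]/C`? N2 now bears the acyl group, and N5 now bears only its methyl group and the double bond to C4. The two nitrogens differ by their groups, ethyl on N2 and methyl on N5, so reactant and product are two different amidines.

Gas phase, electronic energies, barriers from the reactant at its lowest located minimum; the geometries come from B3LYP-D3(BJ)/def2-SVP. 27.2 kcal/mol at B3LYP-D3(BJ)/def2-SVP, 28.2 kcal/mol at B3LYP-D3(BJ)/def2-TZVP: this step's barrier moves by +1.0 kcal/mol between the two. In its class, 51 steps computed alike, the same change comes to +0.2 kcal/mol in the median and to between -0.3 kcal/mol and +1.0 kcal/mol in eight of ten: this step lies at the upper edge of that span. The class's median move, +0.2 kcal/mol, is small: what counts on a next step of this class computed alike is the allowance: the barrier at B3LYP-D3(BJ)/def2-SVP with the median added came within 0.8 kcal/mol of the barrier at B3LYP-D3(BJ)/def2-TZVP in eight of ten or more of these steps. For this step too the sum came within the allowance: 27.4 kcal/mol, 0.8 kcal/mol from its barrier at B3LYP-D3(BJ)/def2-TZVP; taken as it is, the barrier at B3LYP-D3(BJ)/def2-SVP misses that at B3LYP-D3(BJ)/def2-TZVP by 1.0 kcal/mol; this step is itself among the 51 steps counted.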